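In `C[C:1](=[CH2:7])[CH-:5][N+:2]#[C:3]c1ncco1>>C[C:1]1=[CH:5][N:2]=[C:3](c2ncco2)[CH2:7]1` the one bond to be made is C3-C7, and no bond is broken outright. The step drawn here, read from left to right, is a 1,5-electrocyclisation of a C-vinyl nitrile ylide. The reactant is an open chain of five heavy atoms, running C7, C1, C5, N2, C3. C7 is a terminal methylene carbon with two hydrogens, held to C1 by a double bond. C1 carries a methyl group and is singly bonded to C5. C5 has one hydrogen and the formal negative charge. N2 has the formal positive charge and a triple bond to C3. C3 has no hydrogen: its other neighbour is an oxazole ring, joined through the ring carbon that lies between the ring nitrogen and the ring oxygen. The two ends of the chain, C7 and C3, are the atoms that meet. The product is a five-membered ring of C1, C5, N2, C3 and C7 with no formal charges. C3-C7 is its new bond, and C7 is now a ring methylene. C1-C7 drops to a single bond and C5-C1 rises to a double bond. The triple bond at N2 has become a double bond. Barriers from the reactant at its lowest located minimum, in electronic energy, in the gas phase, on geometries optimised at B3LYP-D3(BJ)/def2-SVP. From B3LYP-D3(BJ)/def2-SVP to B3LYP-D3(BJ)/def2-TZVP this step's barrier goes from 14.6 kcal/mol to 13.8 kcal/mol: by -0.8 kcal/mol. Of its class 145 steps are computed alike: for them that move has a median of -0.6 kcal/mol, and eight of ten lie between -1.0 kcal/mol and -0.4 kcal/mol: this step lies inside that span. Take the barrier at B3LYP-D3(BJ)/def2-SVP of a next step computed alike and add the median of its class; the barrier at B3LYP-D3(BJ)/def2-TZVP should lie within 0.4 kcal/mol of that: in the class itself that held for eight of ten or more of the steps. This step's own barriers, 14.6 kcal/mol at B3LYP-D3(BJ)/def2-SVP and 13.8 kcal/mol at B3LYP-D3(BJ)/def2-TZVP, differ by 0.8 kcal/mol; after the median is added the sum, 14.0 kcal/mol, stands 0.2 kcal/mol away, within the allowance. This step is itself among the 145 steps counted.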